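`O=[C:4]1[CH:6]=[C:8](c2ccccc2)[C@H:3]1C1OCCO1>>O=[C:4]=[CH:6]/[C:8](c1ccccc1)=[CH:3]/C1OCCO1`

`CC(=O)O[C@@H:3]1[C:4](=O)[CH:6]=[C:8]1c1ccccc1>>CC(=O)O/[CH:3]=[C:8](\c1ccccc1)[CH:6]=[C:4]=O`

The two reactions shown share their class: either one, taken from left to right as drawn, is an electrocyclic ring opening of a cyclobutenone to a vinylketene.

The 1,3-dioxolan-2-yl member and the acetoxy member both have a four-membered carbon ring on the left-hand side and an open chain ending in a ketene on the right-hand side. The ring runs C3, C4, C6, C8 and back to C3, with a double bond between C6 and C8. C4 carries the carbonyl oxygen, C8 carries a phenyl ring, and C3 carries one hydrogen and the group that differs. On the right-hand side the chain runs from the oxygen on C4 through C4, C6 and C8 to C3. The bond changes are the same in both reactions. C4-C3 breaks, and the ring is gone. C4-C6 rises to a double bond, C8-C3 rises to a double bond, and C6-C8 drops to a single bond. The one changed group differs in the atom that binds it. In the 1,3-dioxolan-2-yl member it is a five-membered ring of three carbons and two oxygens, attached through the carbon between the two oxygens. In the acetoxy member it is an acetyl group on an oxygen, attached through that oxygen. On the left-hand side this group sits directly on C3, an end of the breaking bond C4-C3. On the right-hand side it sits on that same atom, now the end of the chain opposite C4.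

Lower means further towards the negative; at 1.0 kcal/mol or less apart, two reaction energies are too close to call; structures are not part of the comparison: reactants and products are the gas-phase ones in both media; both reaction energies are defined alike: the difference between the reactant and the product, each at its lowest located minimum, with the left-hand side subtracted; only the medium changes; the reaction energies stay electronic and at B3LYP-D3(BJ)/def2-SVP. The reaction energies in the gas phase are 2.3 kcal/mol (the 1,3-dioxolan-2-yl member) and 1.0 kcal/mol (the acetoxy member); the difference comes to 1.3 kcal/mol, and the lower value belongs to the acetoxy member. The 1,3-dioxolan-2-yl member has a reaction energy of 4.1 kcal/mol in a conductor-like polarizable continuum model of acetonitrile, the acetoxy member one of 2.6 kcal/mol: the acetoxy member is lower in reaction energy by 1.5 kcal/mol. On paper, the acetoxy member's reaction forwards and the 1,3-dioxolan-2-yl member's backwards add up to an exchange, whose energy is the acetoxy member's reaction energy less the 1,3-dioxolan-2-yl member's. From the gas phase to the conductor-like model of acetonitrile, +1.8 kcal/mol is the shift of the 1,3-dioxolan-2-yl member's reaction energy and +1.6 kcal/mol that of the acetoxy member's; the difference between the two changes by 0.2 kcal/mol, from -1.3 kcal/mol to -1.5 kcal/mol. For 275 pairs from 256 reactions of the class, a reaction energy shifts by 1.8 kcal/mol in the median, a difference by 0.5 kcal/mol (sizes only); eight in ten differences change by 1.0 kcal/mol at most; a lower member can be named in the gas phase in 198 pairs: in the conductor-like model of acetonitrile the same member is lower in 184, the other in none, and the call is too close in 14; this pair was itself counted. For one more pair from the class, take the difference in the conductor-like model of acetonitrile to be its value in the gas phase: within 1.0 kcal/mol of that value eight times out of ten; the ranking is kept in 184 of 198 ranked pairs; the 0.5 kcal/mol of a difference compares with 1.8 kcal/mol for a reaction energy on its own: at least double; the counts compare one setting with the other and give no verdict on the continuum model. For this pair the rule is off by 0.2 kcal/mol, a miss within the 1.0 kcal/mol that covers eight pairs in ten; and the acetoxy member keeps the lower reaction energy from the gas phase to the conductor-like model of acetonitrile.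

How often such an estimate holds was counted on some computed cases of the class; for further cases it may hold less often.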